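`Br[C:5]([CH:4]=[CH2:9])=[CH2:2].COC[CH:1]=[O:7]`

Look first at what is drawn, and you will see two partners. The diene is `[CH2:9]=[CH:4][C:5](=[CH2:2])Br`, with C2 and C9 at its two ends and a bromine on C5. The other partner is an aldehyde, whose carbonyl carbon C1 and oxygen O7 are the atoms that react. Two aldehydes go in: `COC[CH:1]=[O:7]` in the methoxymethyl member and `[O:7]=[CH:1]C1CC1` in the cyclopropyl member. What is changed between them? Only the group on C1. And where does that group stand? Right on an atom that gains a bond. C2-C1 forms, C9-O7 forms, and C1-O7 drops to a single bond. On the diene side, C2-C5 and C4-C9 drop to single bonds, and C5-C4 rises to a double bond. The product ring has six atoms. In the methoxymethyl group an ether oxygen stands one carbon away from C1, and in the cyclopropyl group a ring of three carbons is joined directly to C1.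

What might you expect from the drawings alone? The forecaster reasoned that the reaction would run more easily with a more electron-poor carbonyl carbon. It reasoned that the cyclopropyl group would act as a donor toward the carbonyl and leave C1 less willing to accept the new bond from C2. It thought that the ether oxygen of the methoxymethyl group would pull electron density inductively and make C1 more electrophilic. The forecaster concluded that the methoxymethyl aldehyde would have the lower barrier, and it guessed a size for the gap.

The level is ωB97M-V/def2-TZVP//B3LYP-D3(BJ)/def2-SVP in the gas phase and the energies are given in electronic energy, unless something else is named; a barrier is counted from the separated molecules. The blind forecast that the methoxymethyl member would have the lower barrier holds: the barrier in electronic energy above the separated molecules at ωB97M-V/def2-TZVP//B3LYP-D3(BJ)/def2-SVP in the gas phase for the methoxymethyl member, 20.9 kcal/mol, is lower than that for the cyclopropyl member, 27.2 kcal/mol. As for the size of the gap, the blind forecast of 2.0 kcal/mol for the gap by which the methoxymethyl member would lie below the other, both barriers taken in electronic energy above the separated molecules at ωB97M-V/def2-TZVP//B3LYP-D3(BJ)/def2-SVP in the gas phase, came out 4.3 kcal/mol too small. How wide is that gap, then? The barrier in electronic energy above the separated molecules at ωB97M-V/def2-TZVP//B3LYP-D3(BJ)/def2-SVP in the gas phase of the methoxymethyl member lies 6.3 kcal/mol below that of the cyclopropyl member.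

Now look at each transition state. In each member the reacting atoms form a ring of six atoms there, and the shape is endo. The changed group stands on C1. The bond to ask about is C2-C1, and then C9-O7. The bond orders are of Wiberg's kind, in the IAO basis, at B3LYP-D3(BJ)/def2-SVP. How far has each of these bonds come in the two members, and how evenly? The two members are about the same in the mean share of their change in bond order that the two forming bonds have made, the share of its change in bond order that C2-C1 has made, the share of its change in bond order that C9-O7 has made and the synchronicity, all at the transition state. Where does each transition state sit along the path? The transition state is central in both members.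

Where does the step end for each aldehyde? The reaction energy in electronic energy between the separate, relaxed molecules of the two sides at ωB97M-V/def2-TZVP//B3LYP-D3(BJ)/def2-SVP in the gas phase for the methoxymethyl member, -30.5 kcal/mol, is lower than that for the cyclopropyl member, -25.8 kcal/mol.

And the pair of barriers from the geometry calculation? The barrier in electronic energy above the separated molecules at B3LYP-D3(BJ)/def2-SVP in the gas phase for the methoxymethyl member, 15.3 kcal/mol, is lower than that for the cyclopropyl member, 22.3 kcal/mol.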